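`C[C:4]1(C)[O:1][CH:3]=[C:7]1F>>C[C:4](C)=[C:7](F)[CH:3]=[O:1]`

`C[C:4]1(C)[O:1][CH:3]=[C:7]1c1ccc([N+](=O)[O-])cc1>>C[C:4](C)=[C:7](c1ccc([N+](=O)[O-])cc1)[CH:3]=[O:1]`

Taken from left to right as drawn, the one reaction is a four-electron ring opening of a 2H-oxete and so is the other.

The single change between the two structures is the group on C7: the fluoro member bears a fluorine atom there, the 4-nitrophenyl member a phenyl ring joined through one of its carbons, with a nitro group on the ring carbon para to that link.

On the left-hand side, each member is a four-membered ring of one oxygen and three carbons. In that ring, O1 is bonded to C3 and to C4, C3 is double-bonded to C7, and C7 is bonded to C4, which bears two methyl groups. On the right-hand side, each member is an open chain: C3 is an aldehyde carbon, double-bonded to O1, and C4 is double-bonded to C7.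

The bond changes are the same for both members. O1-C4 breaks. O1-C3 rises to a double bond, C7-C4 rises to a double bond, and C3-C7 drops to a single bond.

On the left-hand side the group stands on C7, a ring atom at one end of the C3-C7 double bond. On the right-hand side it stands on C7 as well, at one end of the C7-C4 double bond. C7 is itself an atom whose bonds change: the fluorine atom is attached directly to it, as is the joining carbon of the phenyl ring, whereas the nitro group lies further off, across that ring.

One definition serves both members: right-hand side less left-hand side, taken between the reactant and the product, each at its lowest located minimum; lower means further towards the negative; at 1.0 kcal/mol or less apart, two reaction energies are too close to call; gas phase and electronic energy are common to the four reaction energies; the four numbers rest on the structures optimised at B3LYP-D3(BJ)/def2-SVP.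

The fluoro member has a reaction energy of -32.5 kcal/mol at B3LYP-D3(BJ)/def2-SVP, the 4-nitrophenyl member one of -17.4 kcal/mol; the two differ by 15.1 kcal/mol, with the fluoro member the lower.

At B3LYP-D3(BJ)/def2-TZVP the fluoro member shows a reaction energy of -32.8 kcal/mol, the 4-nitrophenyl member one of -18.3 kcal/mol; the difference comes to 14.5 kcal/mol, and the lower value belongs to the fluoro member.

The 4-nitrophenyl member's reaction energy less the fluoro member's equals the energy of an exchange on paper, in which the 4-nitrophenyl member's reaction runs forwards and the fluoro member's backwards.

The shifts from B3LYP-D3(BJ)/def2-SVP to B3LYP-D3(BJ)/def2-TZVP are -0.3 kcal/mol (the fluoro member) and -0.9 kcal/mol (the 4-nitrophenyl member); the difference reads +15.1 kcal/mol at B3LYP-D3(BJ)/def2-SVP and +14.5 kcal/mol at B3LYP-D3(BJ)/def2-TZVP and so changes by 0.6 kcal/mol.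

For 368 pairs from 264 reactions of the class, this change of level shifts a reaction energy by 0.9 kcal/mol and the difference within a pair by 0.6 kcal/mol, median sizes; in eight pairs out of ten the difference changes by at most 1.2 kcal/mol; 303 pairs can be ranked at B3LYP-D3(BJ)/def2-SVP, and at B3LYP-D3(BJ)/def2-TZVP the ranking is unchanged in 286, reversed in none and lost, as too close, in 17; this pair is part of that count.

In the case of one more pair from this class, estimate the difference at B3LYP-D3(BJ)/def2-TZVP by the one at B3LYP-D3(BJ)/def2-SVP; eight times out of ten the two lie within 1.2 kcal/mol; the lower member stays the lower in 286 of 303 pairs that can be ranked; one reaction energy alone shifts by 0.9 kcal/mol in the median, more than the 0.6 kcal/mol of a difference but short of double; what is measured is the change of level, not the error of either level.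

This pair's own difference changes by 0.6 kcal/mol between the two settings, within the rule's 1.2 kcal/mol; and the fluoro member keeps the lower reaction energy from B3LYP-D3(BJ)/def2-SVP to B3LYP-D3(BJ)/def2-TZVP.

How often such an estimate holds was counted on some computed cases of the class; for further cases it may hold less often.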